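What do the drawn structures settle before anything is computed? The reaction is `[CH:8]#[N+:6][CH2-:1].Fc1ccccc1C[C:5]#[CH:4]>>Fc1ccccc1C[C:5]1=[CH:4][CH2:1][N:6]=[CH:8]1`. C1 is a methylene end with a formal negative charge, bonded to N6, which bears the formal positive charge. C8 carries one hydrogen and stands triple-bonded to N6. In the other partner, C4 is the terminal alkyne carbon with one hydrogen, and C5 bears a methylene group attached to a benzene ring, with a fluorine on the neighbouring ring carbon. Which bonds have to form? Two bonds form, C8-C5 and C1-C4. The product is drawn with a five-membered ring. As drawn, from left to right, this step is a 1,3-dipolar cycloaddition of a nitrile ylide to an alkyne.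

What might one expect from these structures alone? The forecaster reasoned that this dipole would be highly reactive and would need only a slight bend to reach the saddle point. The unactivated alkyne should still make the dipole pay some energy. For the end of the path, the forecaster reasoned that two strong sigma bonds would replace two pi bonds. It argued that keeping a carbon-carbon double bond in the ring would make the reaction release still more energy.

How high is the climb, then? A number means nothing until its terms are fixed, and here they are these: unless the sentence names something else, read every energy as electronic energy at ωB97M-V/def2-TZVP on geometries from B3LYP-D3(BJ)/def2-SVP in the gas phase and every barrier as measured from the complex of the two partners. The calculation finds a barrier that comes to 13.5 kcal/mol above the complex of the two partners, in electronic energy at ωB97M-V/def2-TZVP//B3LYP-D3(BJ)/def2-SVP in the gas phase. The blind forecast of 10.0 kcal/mol for the barrier in electronic energy above the complex of the two partners at ωB97M-V/def2-TZVP//B3LYP-D3(BJ)/def2-SVP in the gas phase proved 3.5 kcal/mol too low.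

Is that the barrier, though? It is one kind of energy among several. Counting zero-point energy leaves a barrier that comes to 14.1 kcal/mol above the complex of the two partners, in electronic energy with zero-point energy at ωB97M-V/def2-TZVP//B3LYP-D3(BJ)/def2-SVP in the gas phase. The step to enthalpy brings a barrier that comes to 13.0 kcal/mol above the complex of the two partners, in enthalpy at ωB97M-V/def2-TZVP//B3LYP-D3(BJ)/def2-SVP in the gas phase. The quantity of activation that comes next is the cost of reaching the saddle point once heat and disorder are both counted at a given temperature. On that footing the saddle point stands at a barrier that comes to 16.7 kcal/mol above the complex of the two partners, in free energy (harmonic, 1 atm) at ωB97M-V/def2-TZVP//B3LYP-D3(BJ)/def2-SVP in the gas phase. Does the treatment of the low modes matter? Handling them after Grimme yields a barrier that comes to 15.6 kcal/mol above the complex of the two partners, in free energy (low modes after Grimme, 1 atm) at ωB97M-V/def2-TZVP//B3LYP-D3(BJ)/def2-SVP in the gas phase. And the standard state? The harmonic route ends at a barrier that comes to 16.7 kcal/mol above the complex of the two partners, in free energy (harmonic, 1 M) at ωB97M-V/def2-TZVP//B3LYP-D3(BJ)/def2-SVP in the gas phase, and the low-mode route at a barrier that comes to 15.6 kcal/mol above the complex of the two partners, in free energy (low modes after Grimme, 1 M) at ωB97M-V/def2-TZVP//B3LYP-D3(BJ)/def2-SVP in the gas phase.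

What if the geometries stay and the method changes? Side by side, on the geometries optimised at B3LYP-D3(BJ)/def2-SVP, the saddle point's and those of the minima on both sides, the barrier in electronic energy above the complex of the two partners in the gas phase comes to 12.1 kcal/mol at B3LYP-D3(BJ)/def2-SVP, 13.3 kcal/mol at M06-2X/6-311+G(d,p), 14.8 kcal/mol at ωB97X-D/6-311+G(d,p), 15.4 kcal/mol at ωB97X-D/def2-TZVP and 13.5 kcal/mol at ωB97M-V/def2-TZVP. Measured against the level of the geometries, from B3LYP-D3(BJ)/def2-SVP to M06-2X/6-311+G(d,p)//B3LYP-D3(BJ)/def2-SVP the barrier, counted from the complex of the two partners, rises by 1.2 kcal/mol; both barriers are in electronic energy in the gas phase. Next, from B3LYP-D3(BJ)/def2-SVP to ωB97X-D/6-311+G(d,p)//B3LYP-D3(BJ)/def2-SVP the barrier, counted from the complex of the two partners, rises by 2.7 kcal/mol; both barriers are in electronic energy in the gas phase. Likewise, from B3LYP-D3(BJ)/def2-SVP to ωB97X-D/def2-TZVP//B3LYP-D3(BJ)/def2-SVP the barrier, counted from the complex of the two partners, rises by 3.3 kcal/mol; both barriers are in electronic energy in the gas phase.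

What remains to ask about is the surrounding medium. Here, the barrier, counted from the complex of the two partners, moves by 0.0 kcal/mol on the way from the gas phase into the SMD (solvation model based on density) continuum model of toluene, at B3LYP-D3(BJ)/def2-SVP, in electronic energy: the two values count as about the same. Next, the barrier, counted from the complex of the two partners, moves by 0.6 kcal/mol on the way from the gas phase into a conductor-like polarizable continuum model of toluene, at B3LYP-D3(BJ)/def2-SVP, in electronic energy: the two values count as about the same. Then, the barrier, counted from the complex of the two partners, moves by 0.6 kcal/mol on the way from the gas phase into the SMD (solvation model based on density) continuum model of acetonitrile, at B3LYP-D3(BJ)/def2-SVP, in electronic energy: the two values count as about the same. Finally, the barrier, counted from the complex of the two partners, rises by 1.1 kcal/mol on the way from the gas phase into a conductor-like polarizable continuum model of acetonitrile, at B3LYP-D3(BJ)/def2-SVP, in electronic energy.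

Where does the step lead? The path closes with a reaction energy of -86.9 kcal/mol between the minima at the two ends of the path, in electronic energy at B3LYP-D3(BJ)/def2-SVP in the gas phase. The calculation reports a reaction energy of -90.3 kcal/mol between the minima at the two ends of the path, in electronic energy at ωB97M-V/def2-TZVP//B3LYP-D3(BJ)/def2-SVP in the gas phase. The blind forecast of -70.0 kcal/mol for the reaction energy in electronic energy between the minima at the two ends of the path at ωB97M-V/def2-TZVP//B3LYP-D3(BJ)/def2-SVP in the gas phase proved 20.3 kcal/mol too high.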